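Faced with `C1(OCCCO1)c1cn(c([nH:8][c:4]1=[O:5])=O)[C@@H]1O[C@@H]([C@@H](O)C1)CO.C[OH:9]>>O[C@H]1C[C@@H](O[C@@H]1CO)n1c(=O)[n:8][c:4]([OH:5])c(c1)C1OCCCO1.C[OH:9]`, the forecaster thought of the methanol as a shuttle for two protons. What happens here is a proton shift from a nitrogen to the oxygen of the carbonyl group beside it, with methanol carrying the proton. The forecaster was given the drawings, the changing bonds, the method and what was asked, but no number.

Read straight off the drawing, H8 sits on the ring nitrogen N8 on the left of the arrow, and H9 sits on the methanol oxygen O9. On the right, the former H9 sits on O5 and the former H8 sits on O9. The methanol comes back as methanol, with H8 in place of H9. The sugar and the ring on the neighbouring carbon are drawn the same on both sides.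

The forecaster expected both protons to move in one concerted step through a closed relay. It reasoned that the hydroxy form on the right would be the less stable one. The forecaster argued that the ring would give up its strong amide-type carbonyl conjugation there. The forecaster concluded that the barrier would have to exceed the energy of that product. The relay should cost less than a direct shift without methanol, so the gap between the two should be small. It reasoned that an electronic energy would give no zero-point relief for the two moving protons.

For the shape of the transition state, the forecaster compared two extreme ion pairs. Moving H8 onto O9 should give a methanol with an extra proton beside a ring anion, and the forecaster judged that much cheaper than a methoxide beside a protonated carbonyl. It concluded that H8 should have moved further onto O9 than H9 had moved onto O5. H9 should still be somewhat closer to O9 than to O5. The forecaster thought that the uphill direction would pull H9 towards O5 and keep the imbalance moderate.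

Coordinates and energies stem from OrbMol v2, which is a neural network potential. The potential mimics ωB97M-V with def2-TZVPD. A small network trained on related steps at the potential's target DFT level corrected the electronic energies. Counting starts at the two partners' complex, in gas-phase electronic energy.

For the hydroxy form on the right of the arrow, the computation finds an energy of reaction of 7.6 kcal/mol between the path's two minima, with the products still together as one complex. The step itself costs a barrier that comes to 17.5 kcal/mol. The blind guess of 19.0 kcal/mol for the barrier lies 1.5 kcal/mol over the calculated value. One conformer and arrangement of the partners was followed, and a lower one may exist.

Now to the ring proton. The reactants have N8-H8 at 1.02 Å at the start of the path, and the saddle point has N8-H8 measuring 1.34 Å at the saddle point. On the methanol side of that proton, the saddle point shows an H8-O9 distance of 1.17 Å at the saddle, and the product has H8-O9 measuring 0.98 Å at the path's end.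

The Wiberg bond orders are those of GFN2-xTB. The saddle point carries a bond order of 0.34 for N8-H8 in the transition state and a bond order of 0.52 for H8-O9. For the methanol's proton, the same structure has a bond order of 0.46 for H9-O9 and a bond order of 0.37 for O5-H9. Around C4, it has a bond order of 1.31 for C4-N8 and a bond order of 1.39 for O5-C4.

That leaves the two lengths around H9. The reactants have an H9-O9 separation of 0.97 Å at the reactant end of the path, and the saddle point has H9-O9 at 1.18 Å at the saddle point. The forecast of 1.17 Å for H9-O9 is 0.01 Å shorter than the calculated value. On the carbonyl side of H9, the product has O5-H9 of length 1.00 Å at the path's end, and the saddle point has an O5-H9 separation of 1.25 Å at the transition state. The forecast of 1.26 Å for O5-H9 is 0.01 Å longer than the calculated value. Zero-point energy is left out of the electronic energies, and a hydrogen moves in this step.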